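Two new bonds have to be made in `C/[CH:2]=[N+:9](/C)[O-:7].c1coc([C:4]#[CH:3])n1>>C[C@H:2]1[N:9](C)[O:7][CH:3]=[C:4]1c1ncco1`: C2-C4 and O7-C3. In the nitrone, C2 carries a methyl group and a hydrogen and is double-bonded to N9, and N9 bears a second methyl group and O7. In the alkyne, C3 is the terminal carbon with its hydrogen, and C4 holds the oxazole ring through the ring carbon that lies between its oxygen and its nitrogen. On the right of the arrow, C2 is bonded to its methyl group, its hydrogen, N9 and C4. N9 keeps its methyl group and O7, and N9-O7 is drawn single on both sides. O7 is bonded to C3, C3 keeps its hydrogen, and C4 keeps the oxazole ring. C2-N9 drops to a single bond. C4-C3 is drawn triple on the left and double on the right. The drawn product holds a new five-membered ring, attached to the oxazole ring, with a defined configuration at C2. The atoms C2, C4, C3, O7 and N9 are the ones whose bonding differs between the two sides; the methyl groups and the oxazole ring are drawn unchanged.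

As drawn, from left to right, this step is a 1,3-dipolar cycloaddition of a nitrone to an alkyne.

In what follows, energies are given in electronic energy at B3LYP-D3(BJ)/def2-SVP in the gas phase and a barrier is counted from the complex of the two partners, unless something else is named. Likewise, charges are IAO charges and bond orders are Wiberg bond orders in the IAO basis. On the climb, attention belongs to C2-C4 and O7-C3: the point at 24% of the stretch of the path in which the bonds change has an electronic energy at B3LYP-D3(BJ)/def2-SVP in the gas phase of 10.6 kcal/mol above the complex of the two partners, with 2.48 Å for C2-C4 (bond order 0.13), 2.23 Å for O7-C3 (0.18).

Where does the transition state lie? The transition state is reached at 42% of the stretch of the path in which the bonds change. Which distances do C2-C4 and O7-C3 have at that point? The point at 42% of the stretch of the path in which the bonds change has an electronic energy at B3LYP-D3(BJ)/def2-SVP in the gas phase of 13.2 kcal/mol above the complex of the two partners, with 2.26 Å for C2-C4 (bond order 0.28), 2.05 Å for O7-C3 (0.35). How high does the barrier stand? The calculation finds a 13.2 kcal/mol barrier in electronic energy above the complex of the two partners at B3LYP-D3(BJ)/def2-SVP in the gas phase. Beside it stands a 16.1 kcal/mol barrier in electronic energy above the complex of the two partners at ωB97M-V/def2-TZVP//B3LYP-D3(BJ)/def2-SVP in the gas phase. How far along their change do the two forming bonds stand at the transition state? At the transition state the two forming bonds stand, on average, at 30% of their change in bond order; under 40% counts as early and over 60% as late, so it is early; the per cent of the stretch measures something else, the place on the way. The path runs in one stage.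

On the descent, C2-C4 and O7-C3 remain the bonds to read: the point at 99% of the stretch of the path in which the bonds change has an electronic energy at B3LYP-D3(BJ)/def2-SVP in the gas phase of 34.0 kcal/mol below the complex of the two partners, with 1.59 Å for C2-C4 (bond order 0.93), 1.41 Å for O7-C3 (1.05). At 99% of that stretch the path is not yet at its end: the energy there lies 12.3 kcal/mol above the minimum at the product end of the path. In the calculation the step has a -46.3 kcal/mol reaction energy in electronic energy between the minima at the two ends of the path at B3LYP-D3(BJ)/def2-SVP in the gas phase.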